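`C[C:4]#[N+:2][N-:7]/[C:9](C)=[N:6]/c1cccc(F)c1`

Which bonds have to be made and which broken to take this open chain to the ring, starting from C4 and N6?

Start from the step as drawn: `C[C:4]#[N+:2][N-:7]/[C:9](C)=[N:6]/c1cccc(F)c1>>C[c:4]1[n:2][n:7][c:9](C)[n:6]1-c1cccc(F)c1`.

As drawn, from left to right, this step is a ring closure of an N-imidoyl nitrile imine to a 4H-1,2,4-triazole.

One bond has to be made, C4-N6, and no bond breaks. The reactant is an open chain. C4 carries a methyl group and is triple-bonded to N2, which bears the formal positive charge. N2 is bonded to N7, which bears the formal negative charge. N7 is bonded to C9, which carries the second methyl group and is double-bonded to N6. N6 carries a phenyl ring with a fluorine meta to the point of attachment. The new ring has five atoms, three nitrogens and two carbons, and the product carries no formal charges. Drawn with alternating bonds, that ring has C4-N2 as a double bond where the reactant has a triple bond. C9-N6 drops to a single bond, and N7-C9 rises to a double bond. N6 ends up with three single bonds, to C4, to C9 and to the phenyl ring.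

All energies are electronic energies in the gas phase; the two levels differ in how the energy is computed, not in the structures: the geometries are those of B3LYP-D3(BJ)/def2-SVP; reaction energies are differences between the reactant and the product, each at its lowest located minimum.

At M06-2X/def2-TZVP this step's reaction energy is -53.4 kcal/mol; at ωB97M-V/def2-TZVP it is -57.6 kcal/mol; the shift is -4.2 kcal/mol.

For this class (33 counted steps), shifts run from -4.3 kcal/mol to -3.4 kcal/mol in eight cases of ten, with a median of -3.8 kcal/mol; this step is among those counted and lies inside that span.

For a further step in this class, the estimate of the reaction energy at ωB97M-V/def2-TZVP is the value at M06-2X/def2-TZVP less 3.8 kcal/mol, give or take 0.5 kcal/mol (how far that span reaches from its median); the margin tells how well the one level can stand in for the other in this class, not how accurate either is.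

For this step the rule yields -53.4 kcal/mol less 3.8 kcal/mol, that is -57.2 kcal/mol; the value computed at ωB97M-V/def2-TZVP is -57.6 kcal/mol; the two values lie 0.4 kcal/mol apart, inside the margin.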